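`CC(=O)[C@:4](C)([CH3:5])[Se@:8](C)=[O:3]`

Two methyl groups, an acetyl group and a selenium atom sit on C4 in `CC(=O)[C@:4](C)([CH3:5])[Se@:8](C)=[O:3]>>CC(=O)[C:4](C)=[CH2:5].C[Se:8][OH:3]`. As drawn, from left to right, this step is a selenoxide syn elimination. C5 is one of those two methyl carbons, and H5 is one of its three hydrogens. Se8 carries a methyl group of its own besides C4, and it is double-bonded to O3. The left side is one molecule, `CC(=O)C(C)(C)[Se@](C)=O`; the right side is two, the unsaturated ketone `[CH2:5]=[C:4](C)C(C)=O` and the selenium compound `C[Se:8][OH:3]`. The new bond on the product side is H5-O3, which joins the hydrogen from C5 to the oxygen on selenium. H5-C5 and C4-Se8 are gone. C5-C4 rises to a double bond, and Se8-O3 drops to a single bond. C5 ends up as a methylene end with two hydrogens. At the transition state the reacting atoms H5, C5, C4, Se8 and O3 form a ring of five atoms. The geometries come from B3LYP-D3(BJ)/def2-SVP and stay the same at both levels; all energies are electronic energies in the gas phase; reaction energies are differences between the separate, relaxed molecules of the two sides. This step's reaction energy is 1.8 kcal/mol at M06-2X/def2-TZVP and 2.6 kcal/mol at ωB97M-V/def2-TZVP: the reaction energy shifts by +0.8 kcal/mol. Over 99 counted steps of this class, the median shift is +1.0 kcal/mol and eight of ten fall between +0.6 kcal/mol and +1.4 kcal/mol; this step is among those counted and lies inside that span. On a further step of the class, the class's rule gives that step's reaction energy at ωB97M-V/def2-TZVP as the one at M06-2X/def2-TZVP plus 1.0 kcal/mol, with a margin of 0.4 kcal/mol, that span's farthest reach from its median; what the margin covers is the shift's spread among the counted steps, not the error of either level. For this step the rule yields 1.8 kcal/mol plus 1.0 kcal/mol, that is 2.8 kcal/mol, against 2.6 kcal/mol at ωB97M-V/def2-TZVP; the difference, 0.2 kcal/mol, is inside the margin.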